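`[CH:2]#[N+:1][O-:4].O=C1CCC[C:7](Cl)=[CH:9]1>>O=C1CCC[C@:7]2(Cl)[CH:2]=[N:1][O:4][C@H:9]12`

`Cl[C:2]#[N+:1][O-:4].O=C1CCC[C:7](Cl)=[CH:9]1>>O=C1CCC[C@:7]2(Cl)[C:2](Cl)=[N:1][O:4][C@H:9]12`

The pair shown is made of two reactions of a single class: from left to right as drawn, a 1,3-dipolar cycloaddition of a nitrile oxide to an alkene each time.

One group is changed between the two structures: the hydrogen on C2 in the hydrogen member is a chlorine in the chloro member. On the left-hand side of each reaction stand two molecules. One is the nitrile oxide, a chain of C2, N1 and O4, with a triple bond C2-N1, a positive formal charge on N1 and a negative one on O4. The other is the same in both members: a six-membered ring ketone with a double bond C7-C9, a chlorine on C7, and C9 bonded to the carbonyl carbon. On the right-hand side stands one molecule, in which a new five-membered ring of C2, N1, O4, C9 and C7 is fused to the six-membered ring at C7-C9. Two bonds form in both members, C2-C7 and O4-C9. No bond breaks as drawn: C2-N1 is a double bond on the right-hand side, C7-C9 is a single bond, and the formal charges on N1 and O4 are gone. The changed group sits directly on C2, an atom whose bonds change. On the left-hand side that atom is the end carbon of the nitrile oxide; on the right-hand side it is the ring carbon that carries the double bond to N1 and the new bond to C7.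

What is compared throughout is the electronic reaction energy in the gas phase; structures are not part of the comparison: reactants and products are those optimised at B3LYP-D3(BJ)/def2-SVP for both levels; lower means more negative or less positive, and a lower member is named only where the two differ by more than 1.0 kcal/mol; a reaction energy is, for both members, the difference between the separate, relaxed molecules of the two sides, left-hand side subtracted from right-hand side.

The hydrogen member's reaction energy at B3LYP/def2-SVP amounts to -25.6 kcal/mol, the chloro member's to -34.6 kcal/mol; the two differ by 9.0 kcal/mol, with the chloro member the lower.

Taken at B3LYP-D3(BJ)/def2-SVP, the reaction energy is -32.4 kcal/mol in the hydrogen member's case and -43.2 kcal/mol in the chloro member's: a difference of 10.8 kcal/mol, and the chloro member lies lower.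

The chloro member's reaction energy less the hydrogen member's equals the energy of an exchange on paper, in which the chloro member's reaction runs forwards and the hydrogen member's backwards.

On going from B3LYP/def2-SVP to B3LYP-D3(BJ)/def2-SVP the reaction energy of the hydrogen member shifts by -6.8 kcal/mol, the one of the chloro member by -8.6 kcal/mol; the difference reads -9.0 kcal/mol at B3LYP/def2-SVP and -10.8 kcal/mol at B3LYP-D3(BJ)/def2-SVP and so changes by 1.8 kcal/mol.

For this class the count runs over 865 pairs, which draw on 961 reactions: this change of level shifts a reaction energy by 7.4 kcal/mol and the difference within a pair by 0.6 kcal/mol, median sizes; in eight pairs out of ten the difference changes by at most 1.3 kcal/mol; a lower member can be named at B3LYP/def2-SVP in 597 pairs: at B3LYP-D3(BJ)/def2-SVP the same member is lower in 528, the other in 8, and the call is too close in 61; this pair is part of that count.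

If a further pair from the class is to be judged, the difference at B3LYP/def2-SVP serves as the estimate at B3LYP-D3(BJ)/def2-SVP, to within 1.3 kcal/mol eight times out of ten; in 528 of the 597 ranked pairs the lower member stays the same; the 0.6 kcal/mol of a difference compares with 7.4 kcal/mol for a reaction energy on its own: at least double; what is measured is the change of level, not the error of either level.

For this pair the rule is off by 1.8 kcal/mol, a miss outside the 1.3 kcal/mol that covers eight pairs in ten; the chloro member stays the lower member, at B3LYP/def2-SVP and at B3LYP-D3(BJ)/def2-SVP.

How often such an estimate holds was counted on some computed cases of the class; for further cases it may hold less often.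

The reaction energies are better taken from ωB97M-V/def2-TZVP, which on the same geometries gives -39.8 kcal/mol for the hydrogen member and -50.6 kcal/mol for the chloro member.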